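Two new bonds have to be made in this step, and we can read them straight off the board: `C[CH:2]=[N+:8]=[N-:9].C/[CH:1]=[CH:7]/C1CCC1>>C[C@@H:2]1[N:8]=[N:9][C@H:7](C2CCC2)[C@H:1]1C`. C2-C1 forms, joining the carbon that carries the two nitrogens to one end of the alkene, and N9-C7 forms at the other end, joining the terminal nitrogen to the carbon that bears the cyclobutyl group. No atom leaves either molecule. C2-N8 drops to a single bond, and C1-C7 drops to a single bond. Following the atoms round the product, we pass C2, N8, N9, C7 and C1 and come back to C2, a five-membered ring with a methyl group on C2, a methyl group on C1 and the four-membered ring on C7.

As drawn, from left to right, this step is a 1,3-dipolar cycloaddition of a diazo compound to an alkene.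

The saddle point of this step has the reacting atoms in a ring of five atoms. That saddle point and the minima on both sides were optimised at B3LYP-D3(BJ)/def2-SVP, and each of the other levels we have here is a single point on those geometries. We have three questions on the board. How high is the barrier at the geometry's own level? What does each of the other levels give for this same saddle point? And how far, level by level, does each number stand from the reference?

Energies are given in electronic energy at B3LYP-D3(BJ)/def2-SVP in the gas phase and a barrier is counted from the separated molecules, unless something else is named. The two molecules meet a 12.1 kcal/mol barrier at B3LYP-D3(BJ)/def2-SVP in the gas phase, in electronic energy, above the separated molecules. We take the remaining levels by their names, beginning with the one whose basis set has the same family name as the reference, and then the pair that share a basis set. The calculation arrives at a 13.5 kcal/mol barrier at PBE0-D3(BJ)/def2-TZVP//B3LYP-D3(BJ)/def2-SVP in the gas phase, in electronic energy, above the separated molecules. Next on the board we write a 14.7 kcal/mol barrier at M06-2X/6-311+G(d,p)//B3LYP-D3(BJ)/def2-SVP in the gas phase, in electronic energy, above the separated molecules. The last of the pair brings a 15.4 kcal/mol barrier at ωB97X-D/6-311+G(d,p)//B3LYP-D3(BJ)/def2-SVP in the gas phase, in electronic energy, above the separated molecules.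

Now the whole step, from one side of the arrow to the other, in the same order. We start from a -36.4 kcal/mol reaction energy at B3LYP-D3(BJ)/def2-SVP in the gas phase, in electronic energy, between the separate, relaxed molecules of the two sides. Beside it we put a -41.4 kcal/mol reaction energy at PBE0-D3(BJ)/def2-TZVP//B3LYP-D3(BJ)/def2-SVP in the gas phase, in electronic energy, between the separate, relaxed molecules of the two sides. The next line carries a -41.5 kcal/mol reaction energy at M06-2X/6-311+G(d,p)//B3LYP-D3(BJ)/def2-SVP in the gas phase, in electronic energy, between the separate, relaxed molecules of the two sides. We close this column with a -42.7 kcal/mol reaction energy at ωB97X-D/6-311+G(d,p)//B3LYP-D3(BJ)/def2-SVP in the gas phase, in electronic energy, between the separate, relaxed molecules of the two sides.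

Back to the barriers, and to the distance of each level from the reference. We begin again with the same level: with B3LYP-D3(BJ)/def2-SVP as the reference, PBE0-D3(BJ)/def2-TZVP//B3LYP-D3(BJ)/def2-SVP gives a barrier, counted from the separated molecules, that is 1.4 kcal/mol higher, in electronic energy in the gas phase. Then the pair, in turn: with B3LYP-D3(BJ)/def2-SVP as the reference, M06-2X/6-311+G(d,p)//B3LYP-D3(BJ)/def2-SVP gives a barrier, counted from the separated molecules, that is 2.6 kcal/mol higher, in electronic energy in the gas phase. And for the remaining one, with B3LYP-D3(BJ)/def2-SVP as the reference, ωB97X-D/6-311+G(d,p)//B3LYP-D3(BJ)/def2-SVP gives a barrier, counted from the separated molecules, that is 3.3 kcal/mol higher, in electronic energy in the gas phase.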